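The ring in which the bonds change holds five reacting atoms at the saddle point of this step: `C1CCC(/[CH:5]=[S+:9]/[O-:7])C1.CC(=O)[C:3]#[CH:1]>>CC(=O)[C:3]1=[CH:1][C@@H:5](C2CCCC2)[S:9][O:7]1`. Which atoms are they? C5, S9 and O7 come from the partner `[O-]/[S+]=C/C1CCCC1`, and C1 and C3 come from the partner `C#CC(C)=O`.

How are these atoms joined in the two partners? In `[O-:7]/[S+:9]=[CH:5]/C1CCCC1`, C5 carries one hydrogen and a cyclopentyl group and stands doubly bonded to S9. S9 bears a formal positive charge, and O7, bonded to S9 and to nothing else, bears a formal negative charge. The three atoms C5, S9 and O7 thus form an open chain with a carbon at one end and an oxygen at the other. In `[CH:1]#[C:3]C(C)=O`, C1 is the terminal carbon of the alkyne and carries its hydrogen. C3 is the inner alkyne carbon, triple-bonded to C1, and carries the acetyl group.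

Which end meets which? The drawn product `CC(=O)[C:3]1=[CH:1][C@@H:5](C2CCCC2)[S:9][O:7]1` answers that. C1 is bonded to C5 and C3 is bonded to O7, so C5-C1 and O7-C3 are the two new bonds. The three-atom chain and the two alkyne carbons thereby close into a ring.

What does the product look like? Read around its five-membered ring, the atoms run O7, C3, C1, C5, S9 and back to O7. C5-S9 drops to a single bond, and C1-C3 drops to a double bond. S9 now has two neighbours, C5 and O7, and neither S9 nor O7 bears a formal charge as drawn. The acetyl group stays on C3, the cyclopentyl group stays on C5, and C5 is drawn with one configuration. Every atom of both partners ends up in this one product.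

What barrier does this ring closure carry?

Each number in a solvent rests on single points at the gas-phase geometries, in electronic energy at B3LYP-D3(BJ)/def2-SVP, and is set against the gas phase; the barrier is counted from the complex of the two partners; up to 0.5 kcal/mol counts as about the same. The calculation gives a barrier of 16.4 kcal/mol in the gas phase for this step. Acetonitrile lowers the barrier by 1.7 kcal/mol in the conductor-like model and lowers it by 2.3 kcal/mol in SMD. Toluene lowers the barrier by 0.8 kcal/mol in the conductor-like model and lowers it by 1.5 kcal/mol in SMD. Of the two solvents in the conductor-like model, acetonitrile gives the lower barrier, by 0.9 kcal/mol.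

The charges are IAO charges. The labelled atoms are the five ring atoms as drawn, C1, C3, C5, O7 and S9: C5-C1 and O7-C3 form at them, C5-S9 drops to a single bond, C1-C3 drops to a double bond, and O7-S9 is drawn single on both sides. The labelled atoms bear 0.37 e less charge, whatever its sign, at the transition state than at the reactant end of the path. Of every 100 steps computed alike whose labelled atoms bear over 0.10 e less charge, signs aside, at the transition state, acetonitrile in the conductor-like model lowers the barrier in 31, leaves it about the same in 35 and raises it in 34: this step is one of the 31 with the lower barrier; in SMD acetonitrile lowers this step's barrier. B3LYP-D3(BJ)/def2-SVP puts this step's gas-phase barrier too low: on the same geometries ωB97M-V/def2-TZVP gives 24.3 kcal/mol.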